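Let us put the reactant on the board, `CO[C:5]([O:9][C@@H:6](C(C)=O)[CH:8]=[CH2:2])=[CH2:1]`, and read what sits around the reacting atoms. C5 carries a methoxy group, a terminal methylene C1 through a double bond, and the oxygen O9. O9 leads on to C6, a stereocentre that bears an acetyl group and the vinyl unit made of C8 and C2. We have two terminal methylene carbons, C1 and C2, joined by a chain that runs through C5, O9, C6 and C8.

Now the product, `CO[C:5](=[O:9])[CH2:1][CH2:2]/[CH:8]=[CH:6]\C(C)=O`. C1-C2 forms. O9-C6 breaks. C5-O9 rises to a double bond, which leaves a methyl ester at C5, and C6-C8 rises to a double bond next to the acetyl group. C1-C5 drops to a single bond, and C8-C2 drops to a single bond as well. One bond forms, one breaks, and four change their order, all in the same step. At the saddle point the reacting atoms form a ring of six atoms, found as a chair, with the acetyl carbonyl s-cis to the forming C6-C8 double bond.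

Before any energy goes on the board we fix our convention: the level is B3LYP-D3(BJ)/def2-SVP in the gas phase and the energies are given in electronic energy, unless something else is named; a barrier is counted from the reactant at its lowest located minimum. The saddle point and the minima on both sides were optimised there, and each of the other levels is a single point on those structures.

What do we want to know? How does the height of this barrier differ when we go from the level of the geometries to each of the others? And what do the barriers themselves come to?

We take the shifts one at a time, beginning with the change of basis set under the same functional. Set against B3LYP-D3(BJ)/def2-SVP, B3LYP-D3(BJ)/6-31G(d)//B3LYP-D3(BJ)/def2-SVP lowers the barrier, counted from the reactant at its lowest located minimum, by 2.0 kcal/mol, both in electronic energy in the gas phase. Next we turn to another functional with a triple-zeta basis. Set against B3LYP-D3(BJ)/def2-SVP, M06-2X/def2-TZVP//B3LYP-D3(BJ)/def2-SVP raises the barrier, counted from the reactant at its lowest located minimum, by 7.7 kcal/mol, both in electronic energy in the gas phase. Then the remaining level. Set against B3LYP-D3(BJ)/def2-SVP, ωB97X-D/def2-TZVP//B3LYP-D3(BJ)/def2-SVP raises the barrier, counted from the reactant at its lowest located minimum, by 6.2 kcal/mol, both in electronic energy in the gas phase.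

With the shifts written down, we can fill in the barriers in the same order of levels: the barrier in electronic energy above the reactant at its lowest located minimum in the gas phase, always with the saddle point and the minima on both sides as optimised at B3LYP-D3(BJ)/def2-SVP, comes to 20.2 kcal/mol at B3LYP-D3(BJ)/def2-SVP, 18.2 kcal/mol at B3LYP-D3(BJ)/6-31G(d), 27.9 kcal/mol at M06-2X/def2-TZVP and 26.4 kcal/mol at ωB97X-D/def2-TZVP.

The reaction energies get a corner of their own. For the geometries' own level the calculation finds a -38.7 kcal/mol reaction energy in electronic energy between the separate, relaxed molecules of the two sides at B3LYP-D3(BJ)/def2-SVP in the gas phase. Beside it we write a -40.2 kcal/mol reaction energy in electronic energy between the separate, relaxed molecules of the two sides at B3LYP-D3(BJ)/6-31G(d)//B3LYP-D3(BJ)/def2-SVP in the gas phase. Then comes a -34.5 kcal/mol reaction energy in electronic energy between the separate, relaxed molecules of the two sides at M06-2X/def2-TZVP//B3LYP-D3(BJ)/def2-SVP in the gas phase. The entry that closes the column is a -38.3 kcal/mol reaction energy in electronic energy between the separate, relaxed molecules of the two sides at ωB97X-D/def2-TZVP//B3LYP-D3(BJ)/def2-SVP in the gas phase.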